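Look at the reactant with me, `[H]/N=[C:7]1\[NH:5][C:4]1(C(N)=O)[CH2:8]C`. The forecaster thought at once of a small nitrogen ring that should open while the ethyl group shifts to the neighbouring carbon. What can you read off the drawing yourself? C4, N5 and C7 make up a ring of three atoms. C4 carries the carboxamide group and the methylene carbon C8 of the ethyl group, and C7 carries the exocyclic imine. Now set the product beside it, `[H]/N=[C:7](\[C:4](C(N)=O)=[N:5]\[H])[CH2:8]C`. C7-N5 breaks, C8-C4 breaks, C8-C7 forms, and C4-N5 rises to a double bond. The four reacting atoms C4, N5, C7 and C8 form a ring of four at the transition state.

How did the forecaster reason toward a barrier? The forecaster argued that a primary alkyl carbon with no helping substituent would have to bridge its old and new partners, and that a saturated carbon should be a poor bridging atom. Against that cost, the forecaster reasoned that opening the small ring and gaining a conjugated diimine should make the step give off energy. It reasoned that the imine carbon could accept the migrating carbon, and that the carboxamide group should help the developing double bond. Weighing the two sides, the forecaster guessed a value for the barrier.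

And the geometry? The forecaster pictured the ring bond to nitrogen as largely gone, and it expected C8 to sit between C4 and C7 with the old bond stretched and the new one still the longer of the two. The forecaster judged that a transition state with so many bonds reorganising should be called central.

Now for what the calculation gives at the saddle point. The three distances come out as 2.24 Å for C8-C7 and 1.97 Å for C8-C4 and 2.38 Å for C7-N5 at the transition state. To ask how far each bond has changed you need a convention: the charges are IAO charges and the bond orders are of Wiberg's kind, in the IAO basis, at B3LYP-D3(BJ)/def2-SVP on the data set's geometries. On the ring bond and the old bond of the ethyl group: C7-N5 stands at 85% of its change in bond order at the transition state, and C8-C4 stands at 56% of its change in bond order. On the new bond: C8-C7 stands at 28% of its change in bond order. The calculation also gives C4-N5 with a bond order of 1.41, and a synchronicity of 0.74 at the transition state.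

How high is the barrier? A word on conventions comes before any energy: barriers are counted from the reactant as the data set optimised it on its own; unless something else is named they are given in electronic energy, in the gas phase, at B3LYP-D3/TZVP. The energies are the RGD1 data set's own, at B3LYP-D3/TZVP; the set assigned the saddle point to this reaction with a trained classifier and reports no path followed from it at a DFT level; bond orders and charges are ours, at B3LYP-D3(BJ)/def2-SVP on the data set's geometries. The calculation gives a barrier of 59.9 kcal/mol in electronic energy at B3LYP-D3/TZVP in the gas phase (above the reactant as the data set optimised it on its own). Between the two sides it gives a reaction energy of -23.5 kcal/mol in electronic energy at B3LYP-D3/TZVP in the gas phase (between the molecules of the two sides, each as the data set optimised it on its own). For the back reaction you then have a reverse barrier of 83.4 kcal/mol in electronic energy at B3LYP-D3/TZVP in the gas phase (above the product as the data set optimised it on its own).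

Now take the guesses one at a time. On the new bond: the blind forecast of 2.15 Å for C8-C7 at the transition state came out 0.09 Å too short, which counts as a hit. On the old bond of the ethyl group: the forecast of 1.95 Å for C8-C4 came out 0.02 Å too short, which counts as a hit. On the position of the saddle point: the blind forecast that the transition state would be central holds: the saddle point is central. On the height: the blind forecast of 38.0 kcal/mol for the barrier in electronic energy at B3LYP-D3/TZVP in the gas phase (above the reactant as the data set optimised it on its own) came out 21.9 kcal/mol too low.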